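`[H]/N=[C:4]1\[C:2](=C)[C:8](=O)[NH:6]1`

On the drawn ring, C4 carries an imine nitrogen with one hydrogen, its neighbour C2 carries a methylene group by a double bond, C8 carries the carbonyl oxygen, and N6 carries one hydrogen and sits between C8 and C4. The whole step as drawn is `[H]/N=[C:4]1\[C:2](=C)[C:8](=O)[NH:6]1>>C=[C:2]=[C:8]=O.N=[C:4]=[NH:6]`. What is called its class here: steps of two public data sets, computed anew, whose bonds form, break and change in order between the same elements and in the same pattern as this one's.

The reactant is one neutral molecule with a ring of four atoms, the connections running C2 to C8, C8 to N6, N6 to C4 and C4 to C2. All four ring bonds are drawn single. Each ring carbon has one double bond outside the ring: to nitrogen at C4, to carbon at C2, to oxygen at C8. None of the three bears a hydrogen. N6 with C8 and its oxygen makes an amide unit, and N6 with C4 and the imine nitrogen makes an amidine unit, so N6 belongs to both. C2 lies between the two other ring carbons and is bonded to both.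

Two bonds break, C4-C2 and N6-C8, and these two share no atom. The other two ring bonds stay in place and change order: C8-C2 rises to a double bond, and N6-C4 rises to a double bond. No bond forms between atoms that were unbonded, and no hydrogen changes its atom. At the saddle point the reacting atoms C2, C8, N6 and C4 form a ring of four atoms.

One molecule gives two. In `C=[C:2]=[C:8]=O`, a ketene with a methylene end, C2 now bears double bonds to the methylene carbon and to C8, and C8 bears double bonds to C2 and to the oxygen. In `N=[C:4]=[NH:6]`, a carbodiimide, C4 bears double bonds to N6 and to the imine nitrogen, and each nitrogen bears one hydrogen.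

Barriers from the minimum at the reactant end of the path, in electronic energy, in the gas phase, on geometries optimised at B3LYP-D3(BJ)/def2-SVP. This step's barrier is 68.6 kcal/mol at B3LYP/def2-SVP and 68.8 kcal/mol at B3LYP-D3(BJ)/def2-SVP: it moves by +0.2 kcal/mol. For that change the class's median is -0.5 kcal/mol over 85 steps computed alike; eight of ten lie between -0.8 kcal/mol and +0.1 kcal/mol; this step lies over the upper end of that span. A small median move, -0.5 kcal/mol: what counts on a next step of this class computed alike is the allowance, 0.6 kcal/mol around the barrier at B3LYP/def2-SVP with the median added: it held in eight of ten or more of these steps. On this step itself 68.6 kcal/mol with the median added gives 68.1 kcal/mol, 0.7 kcal/mol from the 68.8 kcal/mol at B3LYP-D3(BJ)/def2-SVP: outside that allowance; taken as it is, the barrier at B3LYP/def2-SVP misses that at B3LYP-D3(BJ)/def2-SVP by 0.2 kcal/mol; this step is one of the 85 steps counted.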